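On seeing `[CH2:3]=[C:2](OC)[O:4][CH2:7]/[CH:8]=[CH:9]/C(F)(F)F` next to `[CH2:7]=[CH:8][C@@H:9]([CH2:3][C:2](=[O:4])OC)C(F)(F)F`, the forecaster thought of a sigmatropic shift within a single molecule. The drawn structures say what has to happen. C3-C9 forms and O4-C7 breaks. C2-O4 rises to a double bond, as does C7-C8, whereas C3-C2 drops to a single bond and so does C8-C9. The six atoms C3, C2, O4, C7, C8 and C9 are the ones involved, and they can close a ring among themselves.

How high would the barrier be? The forecaster reasoned that the methoxy group on C2 matters above all else. It reasoned that this group feeds electron density into the vinyl part and steadies the carbonyl group growing at C2. The barrier was therefore expected to lie below that of an allyl vinyl ether without substituents. The trifluoromethyl group on C9 was expected to add a small cost on top of that.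

How would the transition state look? The forecaster argued that the methoxy group alone would stretch the geometry, with the carbon-oxygen bond opening while the new carbon-carbon bond stayed long. The forecaster thought that the trifluoromethyl group would work against this. It reasoned that the allyl part could not comfortably take up positive charge and that C9 would accept the attack of C3 more readily. The forming bond should thus be pulled in, and the forecaster concluded that the transition state would be central.

Now the geometry. The reacting atoms form a ring of six atoms in a chair shape at the saddle point, which has a single imaginary frequency of 509i cm-1. Along the forming bond the optimised structure shows C3-C9 measuring 2.40 Å at the transition state, on its way to C3-C9 measuring 1.54 Å at the product end of the path. For this distance, the blind forecast of 2.25 Å for C3-C9 at the transition state came out 0.15 Å too short, which counts as a hit.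

The breaking bond comes next. It starts as O4-C7 measuring 1.43 Å at the reactant end of the path, and the saddle point has O4-C7 measuring 1.82 Å at the transition state. The forecast of 2.00 Å for O4-C7 came out 0.18 Å too long.

How does the vibration along the path divide between these two bonds? In the computed mode, O4-C7 makes up 73% of the stretching of the two forming and breaking bonds in the imaginary mode, and C3-C9 makes up 27% of the stretching of the two forming and breaking bonds in the imaginary mode.

How far have the bonds changed? A word on terms: by bond order is meant the Wiberg bond order in the IAO basis, by charge the IAO charge, at B3LYP-D3(BJ)/def2-SVP. In the calculation C3-C9 has covered 28% of the way to its product bond order at the transition state, and O4-C7 has covered 44% of the way to its product bond order. Over both, the two forming and breaking bonds have made 36% of their change in bond order on average. Along the path the bonds change in one stage. As to the place of the saddle point on the path, the blind forecast that the transition state would be central does not hold: the transition state is early.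

What remains is the energy. The convention: the level is ωB97M-V/def2-TZVP//B3LYP-D3(BJ)/def2-SVP in the gas phase and the energies are given in electronic energy, unless something else is named; a barrier is counted from the reactant at its lowest located minimum. From one side to the other the calculation finds a -37.1 kcal/mol reaction energy in electronic energy between the separate, relaxed molecules of the two sides at ωB97M-V/def2-TZVP//B3LYP-D3(BJ)/def2-SVP in the gas phase. The climb to the chair saddle point is a barrier in electronic energy above the reactant at its lowest located minimum at ωB97M-V/def2-TZVP//B3LYP-D3(BJ)/def2-SVP in the gas phase that comes to 26.0 kcal/mol. On the height of this climb, the blind forecast of 25.0 kcal/mol for the barrier in electronic energy above the reactant at its lowest located minimum at ωB97M-V/def2-TZVP//B3LYP-D3(BJ)/def2-SVP in the gas phase came out 1.0 kcal/mol too low, which counts as a hit.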